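Read as drawn, the two reactants are `N[C:1](=[O:9])O` and `C[CH:3](C)[OH:7]`. In the acid, C1 carries an amino group, a hydroxyl group and the doubly bonded oxygen O9. In the alcohol, C3 carries two methyl groups, one hydrogen and the hydroxyl oxygen O7. The product, `C[CH:3](C)[O:9][C:1](N)(O)[OH:7]`, has a C1 with four single bonds: to the amino group, to two hydroxyl groups and to an isopropoxy group.

Setting the labelled structures side by side, `N[C:1](O)=[O:9].C[CH:3](C)[OH:7]>>C[CH:3](C)[O:9][C:1](N)(O)[OH:7]`, shows what has to change. O7-C1 forms and C3-O9 forms, while C3-O7 breaks. C1-O9, drawn double in the reactant, drops to a single bond. O7 keeps its hydrogen on both sides, so the isopropyl group is what changes its oxygen partner. The four reacting atoms C1, O9, C3 and O7 make up a ring of four at the saddle point.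

What would one expect from the structures alone? The forecaster reasoned that a four-membered exchange of this kind should be costly, since the orbitals could not align for both new bonds at once. It reasoned that a neutral alcohol oxygen should be a poor leaving group at a secondary carbon, and that the carbonyl oxygen should be a weak nucleophile. The forecaster thought that the amino and hydroxyl groups on C1 might make O9 somewhat more nucleophilic, and that the two methyl groups might support positive charge on C3. This help was expected to be minor. The forecaster pictured cationic character on C3, so that both of its partial bonds to oxygen should be long. It reasoned that the methyl groups should make loss of O7 easier than capture by O9, so that the breaking bond at C3 should be the further advanced of the two.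

Now the geometry of the saddle point. The calculation gives lengths of 1.54 Å for O7-C1 and 2.35 Å for C3-O9 and 2.21 Å for C3-O7 at the transition state. On the forming bond at C3: the forecast of 2.10 Å for C3-O9 came out 0.25 Å too short. On the breaking bond at C3: the forecast of 2.05 Å for C3-O7 came out 0.16 Å too short.

Lengths alone leave open how far each bond has changed, and for that a definition is needed: by bond order is meant the Wiberg bond order in the IAO basis, by charge the IAO charge, at B3LYP-D3(BJ)/def2-SVP on the data set's geometries. The calculation finds that O7-C1 stands at 74% of its change in bond order at the transition state, and that C3-O7 stands at 70% of its change in bond order. For the remaining bond, C3-O9 stands at 25% of its change in bond order. On the two bonds at C3: the blind forecast that C3-O7 would be further along than C3-O9 at the transition state holds: at the transition state, C3-O9 is less advanced than C3-O7. The fourth bond of the ring shows a C1-O9 bond order of 1.31 at the transition state. How is the charge spread over the migrating carbon and its two oxygen neighbours? The calculation assigns 0.19 e on C3, beside -0.63 e on O9 and -0.55 e on O7. As to where the saddle point stands between the two sides, the three forming and breaking bonds have made 56% of their change in bond order on average, and the saddle point is central.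

What is and is not shown deserves a word at this stage. The saddle point and the energies, at B3LYP-D3/TZVP, come from the RGD1 data set, which assigned the saddle point to this reaction with a trained classifier and reports no path followed from it at a DFT level; ours, on the data set's geometries, are the bond orders and charges, at B3LYP-D3(BJ)/def2-SVP. For what comes next, energies are given in electronic energy at B3LYP-D3/TZVP in the gas phase, unless something else is named, and a barrier is counted from the separate reactants, each as the data set optimised it on its own.

How high is the barrier? The calculation gives a barrier of 67.4 kcal/mol in electronic energy at B3LYP-D3/TZVP in the gas phase (above the separate reactants, each as the data set optimised it on its own). On this height: the blind forecast of 52.0 kcal/mol for the barrier in electronic energy at B3LYP-D3/TZVP in the gas phase (above the separate reactants, each as the data set optimised it on its own) came out 15.4 kcal/mol too low. Comparing the two sides, the calculation gives a reaction energy in electronic energy at B3LYP-D3/TZVP in the gas phase (between the molecules of the two sides, each as the data set optimised it on its own) that comes to 4.5 kcal/mol. For the back reaction the calculation gives a reverse barrier in electronic energy at B3LYP-D3/TZVP in the gas phase (above the product as the data set optimised it on its own) that comes to 62.9 kcal/mol. A second calculation, at the more reliable ωB97M-V/def2-TZVP//B3LYP-D3(BJ)/def2-SVP and with each molecule at its lowest located minimum, gives this step a forward barrier of 77.5 kcal/mol.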